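Two bonds have to be made in `C/[N:2]=[N+:7](\C)[N-:9]C1CCC1.FC(F)(F)[C:4]#[CH:8]>>C[N:2]1[N:7](C)[N:9](C2CCC2)[C:4](C(F)(F)F)=[CH:8]1`, N2-C8 and N9-C4, and no bond has to break. The three nitrogens of `C/[N:2]=[N+:7](\C)[N-:9]C1CCC1` form an open chain: N2 carries a methyl group and is drawn with a double bond to N7, N7 carries another methyl group and the formal positive charge, and N9 carries the cyclobutyl group and the formal negative charge. The two ends of that chain, N2 and N9, are the atoms that take up new partners, and N7 in the middle gains no new bond. In `[CH:8]#[C:4]C(F)(F)F` the triple bond joins C4, which bears the trifluoromethyl group, to C8, which bears the lone hydrogen. The labels fix the orientation as drawn: N2, the end with the methyl group, joins C8, the carbon with the hydrogen, and N9, the end with the cyclobutyl group, joins C4, the carbon with the trifluoromethyl group. Each partner spends both of its ends on the new bonds: the chain offers N2 and N9, the alkyne offers C8 and C4. Closing both links gives `C[N:2]1[CH:8]=[C:4](C(F)(F)F)[N:9](C2CCC2)[N:7]1C`, a five-membered ring in which the atoms run N2, N7, N9, C4, C8 and back to N2. As drawn, N2-N7 drops to a single bond and C8-C4 drops to a double bond, which stays in the ring between the carbon with the trifluoromethyl group and the carbon with the hydrogen. Every nitrogen of the product is drawn neutral with three single bonds. The cyclobutyl ring and the trifluoromethyl group take no part in the bond changes and come through unaltered. Both new bonds form in the same step, and at the transition state the reacting atoms N2, N7, N9, C4 and C8 form a ring of five atoms. How high a barrier does this step carry? Each number in a solvent rests on single points at the gas-phase geometries, in electronic energy at B3LYP-D3(BJ)/def2-SVP, and is set against the gas phase; the barrier is counted from the complex of the two partners; up to 0.5 kcal/mol counts as about the same. For this step the calculation arrives at a barrier of 14.9 kcal/mol in the gas phase. In acetonitrile the conductor-like model raises the barrier by 0.7 kcal/mol and SMD raises it by 0.5 kcal/mol: the second counts as about the same as in the gas phase. In toluene the conductor-like model raises the barrier by 0.4 kcal/mol and SMD leaves it unchanged to the tenth of a kcal/mol: both count as about the same as in the gas phase. Acetonitrile and toluene leave the barrier about where the other does, 0.3 kcal/mol apart, both in the conductor-like model. The charges are IAO charges. The labelled atoms are N2, N7 and N9 of the nitrogen chain and C4 and C8 of the alkyne, and at them N2-C8 and N9-C4 form, N2-N7 drops to a single bond and C8-C4 drops to a double bond. At the transition state the labelled atoms bear 0.19 e less charge, signs aside, than at the reactant end of the path. Of every 100 steps computed alike whose labelled atoms bear over 0.10 e less charge, signs aside, at the transition state, acetonitrile in the conductor-like model lowers the barrier in 31, leaves it about the same in 35 and raises it in 34: this step is one of the 34 with the higher barrier; in SMD acetonitrile leaves this step's barrier about the same.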